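`C[C:4]1=[CH:9][CH:8]=[C:5](C#N)[CH2:7][S:10](=O)(=O)[CH2:6]1`

Two bonds have to break, C7-S10 and C6-S10, and no new pair of atoms is joined: `C[C:4]1=[CH:9][CH:8]=[C:5](C#N)[CH2:7][S:10](=O)(=O)[CH2:6]1>>C[C:4](/[CH:9]=[CH:8]\[C:5](C#N)=[CH2:7])=[CH2:6].O=[S:10]=O`.

The step drawn here, read from left to right, is a cheletropic loss of sulfur dioxide from a 2,7-dihydrothiepine 1,1-dioxide to a hexa-1,3,5-triene whose middle double bond is cis along the chain.

Start with the left side. The ring has seven atoms: S10, C7, C5, C8, C9, C4 and C6. S10 carries two oxygens and is held in the ring by C7 and C6. C7 stands between S10 and C5, and C6 stands between S10 and C4. C4 bears a methyl group and C5 bears the cyano group. C4 is double-bonded to C9, C5 is double-bonded to C8, and a single bond joins C8 and C9.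

Now the right side. S10 has gone with both its oxygens, and the carbons form an open chain running C7, C5, C8, C9, C4, C6. The methyl group stays on C4 and the cyano group stays on C5. C7 and C6 each carry two hydrogens in the ring, and each becomes a methylene end of the chain. C7-C5 rises to a double bond. C8-C9 rises to a double bond. C4-C6 rises to a double bond. C5-C8 drops to a single bond. C9-C4 drops to a single bond.

The two bonds to S10 are followed here by length and bond order, and by bond order is meant the Wiberg bond order in the IAO basis.

Do C7-S10 and C6-S10 change together or one after the other? Along the path C7-S10 changes before C6-S10. Along the path the bonds change in one stage. In numbers, C7-S10 reaches half of its change at 35% of the stretch of the path in which the bonds change, and C6-S10 reaches half of its change at 51% of that stretch.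

Next comes the energy along the path. Unless something else is named, an energy here is an electronic energy at B3LYP-D3(BJ)/def2-SVP in the gas phase and a barrier is counted from the minimum at the reactant end of the path.

Where does the transition state lie on the path? 50% of the stretch of the path in which the bonds change lies before the transition state. The atoms to look at are S10, C7 and C6, and the calculation finds that at 50% of the stretch of the path in which the bonds change, the electronic energy at B3LYP-D3(BJ)/def2-SVP in the gas phase is 21.0 kcal/mol above the minimum at the reactant end of the path, with C7-S10 at 2.53 Å (bond order 0.20), C6-S10 at 2.16 Å (0.40).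

How high is the barrier? Computed, it comes out as a 21.0 kcal/mol barrier in electronic energy above the minimum at the reactant end of the path at B3LYP-D3(BJ)/def2-SVP in the gas phase. Beside it stands a 37.2 kcal/mol barrier in electronic energy above the minimum at the reactant end of the path at ωB97M-V/def2-TZVP//B3LYP-D3(BJ)/def2-SVP in the gas phase.

How far have the two breaking bonds gone at the transition state? At the transition state the two breaking bonds stand, on average, at 61% of their change in bond order; under 40% counts as early and over 60% as late, so it is late; the per cent of the stretch measures something else, the place on the way. At the transition state, C7-S10 is further along than C6-S10.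

Next look at S10 with C7 and C6 again: at 99% of the stretch of the path in which the bonds change, the electronic energy at B3LYP-D3(BJ)/def2-SVP in the gas phase is 14.7 kcal/mol above the minimum at the reactant end of the path, with C7-S10 at 2.94 Å (bond order 0.03), C6-S10 at 2.71 Å (0.10).

The point at 99% of that stretch is not the path's end: its energy stands 3.1 kcal/mol above the minimum at the product end of the path. The calculation gives a reaction energy of 11.6 kcal/mol in electronic energy between the minima at the two ends of the path at B3LYP-D3(BJ)/def2-SVP in the gas phase. A basis as small as def2-SVP describes oxidised sulfur poorly. B3LYP-D3(BJ)/def2-SVP puts this step's reaction energy too low: on the same geometries ωB97M-V/def2-TZVP gives +21.0 kcal/mol.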